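Notes to self: first, what sits where in the drawing. Trifluoromethyl member: `COC(=O)[C:8]1=[C:2](C(F)(F)F)[N:1](C)[C:4](=[O:3])[C:7]1=O`. The ring has five atoms. N1 carries a methyl group, C4 and C7 each carry a carbonyl oxygen, C8 carries the methyl ester, and C2 carries the trifluoromethyl group. The other member, `COC(=O)[C:8]1=[C:2](C2OCCO2)[N:1](C)[C:4](=[O:3])[C:7]1=O`, has a 1,3-dioxolan-2-yl group on C2 and is otherwise the same.

The step as drawn: `COC(=O)[C:8]1=[C:2](C(F)(F)F)[N:1](C)[C:4](=[O:3])[C:7]1=O>>COC(=O)[C:8](/[C:2](C(F)(F)F)=[N:1]/C)=[C:7]=O.[C-:4]#[O+:3]`. N1-C4 breaks and C4-C7 breaks, and C4 leaves with O3 as carbon monoxide. N1-C2 rises to a double bond, C7-C8 rises to a double bond, C4-O3 rises to a triple bond, and C8-C2 drops to a single bond. The one change stands on C2. That atom is in neither breaking bond, but it is bonded to N1, one end of N1-C4.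

What would one expect from this? The forecaster reasoned that a trifluoromethyl group on C2 would strengthen the push-pull conjugation of N1 and stabilize the reactant, a premise that is probably mistaken, since an electron-withdrawing group on the carbon that bears the donor tends to weaken such conjugation. It reasoned that this supposed stabilization would be largely given up on the way to the transition state as N1 shifted toward an imine nitrogen. The acetal carbon of the 1,3-dioxolan-2-yl group was thought to withdraw only weakly and, on the same premise, to lock the reactant into the push-pull form to a lesser degree. The forecaster concluded that the 1,3-dioxolan-2-yl member should have the lower barrier. The forecaster expected the gap to be small because the group would act from one atom away from the breaking bonds.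

Now the barriers, with the convention up front: the level here is ωB97M-V/def2-TZVP//B3LYP-D3(BJ)/def2-SVP in the gas phase and the kind of energy electronic energy, save where another is named; a barrier is measured from the reactant at its lowest located minimum. The blind forecast that the 1,3-dioxolan-2-yl member would have the lower barrier does not hold: the barrier in electronic energy above the reactant at its lowest located minimum at ωB97M-V/def2-TZVP//B3LYP-D3(BJ)/def2-SVP in the gas phase for the trifluoromethyl member, 41.1 kcal/mol, is lower than that for the 1,3-dioxolan-2-yl member, 45.6 kcal/mol. As for the size of the gap, the blind forecast of 1.5 kcal/mol for the gap by which the 1,3-dioxolan-2-yl member would lie below the other, both barriers taken in electronic energy above the reactant at its lowest located minimum at ωB97M-V/def2-TZVP//B3LYP-D3(BJ)/def2-SVP in the gas phase, came out 6.0 kcal/mol too large. Written from one member to the other, the barrier in electronic energy above the reactant at its lowest located minimum at ωB97M-V/def2-TZVP//B3LYP-D3(BJ)/def2-SVP in the gas phase of the 1,3-dioxolan-2-yl member lies 4.5 kcal/mol above that of the trifluoromethyl member.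

Next, the two transition states, one breaking bond at a time. By bond order is meant the Wiberg bond order in the IAO basis, at B3LYP-D3(BJ)/def2-SVP. The group stands on C2, and C2 is bonded to N1. The bond to ask about next is N1-C4. The two members are about the same in the N1-C4 distance and the share of its change in bond order that N1-C4 has made, all at the transition state. The optimised structures show lengths of 2.10 Å for N1-C4 and 2.16 Å for C4-C7 at the transition state of the trifluoromethyl member, beside lengths of 2.09 Å for N1-C4 and 2.25 Å for C4-C7 at the transition state of the 1,3-dioxolan-2-yl member.

That leaves C4-C7, the bond to the ring carbon C7. For its distance, C4-C7 at the transition state of the 1,3-dioxolan-2-yl member, 2.25 Å, is longer than that bond at the transition state of the trifluoromethyl member, 2.16 Å. In bond order, the share of its change in bond order that C4-C7 has made at the transition state of the 1,3-dioxolan-2-yl member, 71%, is larger than that at the transition state of the trifluoromethyl member, 65%. As for the place on the path, the transition state is late in both members. At the end of the step, the reaction energy in electronic energy between the separate, relaxed molecules of the two sides at ωB97M-V/def2-TZVP//B3LYP-D3(BJ)/def2-SVP in the gas phase for the 1,3-dioxolan-2-yl member, 30.6 kcal/mol, is higher than that for the trifluoromethyl member, 24.4 kcal/mol.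

Does the C4-C7 distance at the transition state go along with the barrier here?

In this pair the lower barrier in electronic energy above the reactant at its lowest located minimum at ωB97M-V/def2-TZVP//B3LYP-D3(BJ)/def2-SVP in the gas phase goes with the shorter C4-C7 distance at the transition state.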